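`C[C:4](O)=[O:7].[H]/[N:1]=[CH:2]/C`

Look with me at the ring of four atoms at the saddle point, N1, C2, O7 and C4, where the bonds of this step change: `C[C:4](O)=[O:7].[H]/[N:1]=[CH:2]/C>>C[C@:4]1(O)[O:7][C@@H:2](C)[NH:1]1`. This step is classed by the bonds that change in it: a carbon-nitrogen bond forms, a carbon-oxygen bond forms, a carbon-nitrogen double bond becomes a single bond and a carbon-oxygen double bond becomes a single bond; the other members are steps that start from two molecules, taken from a public data set and computed anew, that share this pattern. In the steps of one class the same bonds change and the same ones share an atom; the members have at most 9 non-hydrogen atoms.

What are the two molecules? On the left stands acetic acid: its carbon C4 carries a methyl group, a hydroxyl group and a double bond to the oxygen O7. Beside it stands ethanimine: its carbon C2 carries a methyl group, a hydrogen and a double bond to N1, and N1 bears a hydrogen of its own.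

Which atom bonds to which? You join the acid's carbon to the imine's nitrogen: C4-N1 forms. You join the acid's oxygen to the imine's carbon: O7-C2 forms. In the same step C4-O7 drops to a single bond, and C2-N1 drops to a single bond.

What do you have in the product? One molecule with a four-membered ring, in which a nitrogen and an oxygen each link the two carbons. C4 now bears methyl, hydroxyl, N1 and O7, all on single bonds, and C2 bears methyl, hydrogen, N1 and O7. Both carbons are drawn as stereocentres.

B3LYP-D3(BJ)/def2-SVP, gas phase, for energies, geometries and harmonic frequencies alike; in this class two molecules meet at the saddle point, and both barriers count from the separated molecules. A barrier with zero-point energy is the electronic barrier plus the change in the energy that vibrations retain at absolute zero. With zero-point energy the barrier of this step reads 50.5 kcal/mol, in electronic energy 49.4 kcal/mol: they differ by the correction, +1.1 kcal/mol. Among 46 steps of this class the correction runs from +0.9 kcal/mol to +2.3 kcal/mol in four cases of five, with +1.6 kcal/mol as its median; the step told here lies inside that range. The rule to carry over: electronic barrier plus 1.6 kcal/mol gives the barrier with zero-point energy, within 0.7 kcal/mol for at least four in five counted steps. Checked on this step itself: 51.0 kcal/mol from the rule, 50.5 kcal/mol from the calculation, a distance of 0.5 kcal/mol, inside the margin.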